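`C[CH:2]=[N+:7]=[N-:3].CS[CH:1]=[CH2:6]`

Two bonds have to be made in this step, and by their atom labels they are C2-C6 and N3-C1. Both are new bonds between the two molecules, and the drawn structures show no bond that breaks. The first reactant, `C[CH:2]=[N+:7]=[N-:3]`, carries the chain C2, N7, N3, with a methyl group on C2, a formal positive charge on N7 and a formal negative charge on N3. The second, `CS[CH:1]=[CH2:6]`, is an alkene in which C1 bears the methylthio group and C6 is the methylene end. In the product `CS[C@H:1]1[N:3]=[N:7][C@H:2](C)[CH2:6]1` the carbon end of the chain is joined to the methylene carbon and the terminal nitrogen to the sulfur-bearing carbon. C2-N7 drops to a single bond, and C6-C1 drops to a single bond as well. The formal charges on the two nitrogen atoms are gone in the product as drawn. At the saddle point the reacting atoms form a ring of five atoms.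

The saddle point and the minima on both sides were optimised at B3LYP-D3(BJ)/def2-SVP in the gas phase; each further level enters as a single point on those structures. Two questions are then open. How high is the barrier at the level of the geometries, and by how much does the number differ once another level is applied to this saddle point? As a convention, energies are given in electronic energy at B3LYP-D3(BJ)/def2-SVP in the gas phase, unless something else is named, and a barrier is counted from the separated molecules.

The shifts come before the barriers themselves. One contribution can be isolated within the level of the geometries: at B3LYP-D3(BJ)/def2-SVP, in electronic energy, the D3(BJ) dispersion term lowers the barrier, counted from the separated molecules, by 6.8 kcal/mol. With the basis set exchanged, in electronic energy in the gas phase, the change from B3LYP-D3(BJ)/def2-SVP to B3LYP-D3(BJ)/def2-TZVP//B3LYP-D3(BJ)/def2-SVP raises the barrier, counted from the separated molecules, by 2.1 kcal/mol. With the small basis set kept, in electronic energy in the gas phase, the change from B3LYP-D3(BJ)/def2-SVP to M06-2X/def2-SVP//B3LYP-D3(BJ)/def2-SVP raises the barrier, counted from the separated molecules, by 3.4 kcal/mol. For the remaining level, in electronic energy in the gas phase, the change from B3LYP-D3(BJ)/def2-SVP to ωB97M-V/def2-TZVP//B3LYP-D3(BJ)/def2-SVP raises the barrier, counted from the separated molecules, by 3.6 kcal/mol.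

What is shown by these entries concerns this one saddle point and these levels only, and no ranking of the levels is offered. As for the absolute values, with the saddle point and the minima on both sides kept as optimised at B3LYP-D3(BJ)/def2-SVP, the barrier in electronic energy above the separated molecules in the gas phase comes to 9.4 kcal/mol at B3LYP-D3(BJ)/def2-SVP, 16.2 kcal/mol at B3LYP/def2-SVP, 11.4 kcal/mol at B3LYP-D3(BJ)/def2-TZVP, 12.7 kcal/mol at M06-2X/def2-SVP and 13.0 kcal/mol at ωB97M-V/def2-TZVP.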